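What changes between the two sides of `CC[C@]1(C)C[C@@H:4]2[C:8](=O)[O:9][C@H:2]1[CH:7]=[CH:3]2>>O=[C:8]=[O:9].CC[C@]1(C)C[CH:4]=[CH:3][CH:7]=[CH:2]1`?

Let us take it patiently, beginning with the groups around the reacting atoms of `CC[C@]1(C)C[C@@H:4]2[C:8](=O)[O:9][C@H:2]1[CH:7]=[CH:3]2`. C4 carries one hydrogen and is bonded to C3, to the carbonyl carbon C8 and to a ring methylene group. C2 also carries one hydrogen and is bonded to C7, to the ester oxygen O9 and to the ring carbon that bears the methyl and ethyl groups. That ring carbon is joined to the methylene group, which gives three two-atom bridges between C4 and C2: the ester bridge, the alkene bridge of C3 and C7, and this saturated bridge.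

As drawn, from left to right, this step is a retro-Diels-Alder loss of carbon dioxide from the bicyclic adduct of a 2-pyrone and an alkene.

Now look at the right-hand side, which holds two separate molecules. One is carbon dioxide, `O=[C:8]=[O:9]`, built from C8, O9 and the carbonyl oxygen. The other is `CC[C@]1(C)C[CH:4]=[CH:3][CH:7]=[CH:2]1`, a six-membered carbocycle with two conjugated carbon-carbon double bonds. C4-C8 breaks, and C2-O9 breaks. C4-C3 rises to a double bond, as does C7-C2, while C3-C7 drops to a single bond. O9-C8 rises to a double bond. C4 and C2, drawn with defined stereochemistry on the left, are alkene carbons on the right.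

Electronic energies in the gas phase are used throughout; both levels are run on one set of geometries, from B3LYP-D3(BJ)/def2-SVP; by reaction energy is meant the difference between the separate, relaxed molecules of the two sides. From B3LYP-D3(BJ)/def2-SVP to ωB97M-V/def2-TZVP this step's reaction energy goes from -3.0 kcal/mol to -1.2 kcal/mol: the reaction energy shifts by +1.8 kcal/mol. Within the class, over 384 counted steps, the same change of level shifts the reaction energy by +1.5 kcal/mol in the median, by +0.7 kcal/mol to +2.7 kcal/mol in eight of ten; among those counted, this step lies inside that span. For a further step of this class, the reaction energy at ωB97M-V/def2-TZVP is estimated as the one at B3LYP-D3(BJ)/def2-SVP plus 1.5 kcal/mol; 1.2 kcal/mol is the margin (how far that span reaches from its median); the margin is on the shift between the two levels alone, not on how accurate either level is. On this step: -3.0 kcal/mol plus 1.5 kcal/mol gives -1.5 kcal/mol, where ωB97M-V/def2-TZVP gives -1.2 kcal/mol, 0.3 kcal/mol away, inside the margin.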